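On seeing the two structures, the forecaster thought of a ring closure in which both new bonds would be made in a single event. The drawn structures set the frame. Partner A is `[CH2:4]=[N+:6]([O-:1])c1ccccc1`, which bears O1, C4 and N6, and partner B is `C[C:8]#[C:5]Br`, which bears C5 and C8. In the product `C[C:8]1=[C:5](Br)[O:1][N:6](c2ccccc2)[CH2:4]1` the atoms O1, N6, C4, C8 and C5 make up a five-membered ring. C4-C8 forms and O1-C5 forms. C5 carries the bromine, C8 carries the methyl group, and N6 carries the phenyl ring.

The forecaster mistook C4 for the more nucleophilic end of the three-atom unit, which in a nitrone is the oxygen, and it reasoned that the phenyl group on N6 should not get in the way at C4. The carbon-carbon contact was therefore expected to be the tighter one at the saddle point. The forecaster thought that bromine should make C5 the electrophilic carbon of the triple bond. It reasoned nonetheless that the oxygen-carbon contact would be the weaker one, and it expected repulsion between the lone pairs of oxygen and bromine to stretch that contact further. For the barrier, the forecaster argued that a linear triple bond would have to bend before it could react. It also expected a cost in free energy from uniting two free molecules into one. As both contacts were pictured as still long, the forecaster concluded that the saddle point would be early.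

The geometry comes first. The reacting atoms form a ring of five atoms at the saddle point, and the optimised structure has a C4-C8 distance of 2.28 Å at the transition state. On this carbon-carbon separation, the forecast of 2.20 Å for C4-C8 came out 0.08 Å too short, which counts as a hit. The other closing contact in the same structure shows an O1-C5 distance of 2.18 Å. The forecast of 2.38 Å for O1-C5 came out 0.20 Å too long. By distance, the guess that the carbon-carbon contact would be the tighter one did not hold. For reference, the finished ring has a C4-C8 distance of 1.51 Å at the product end of the path and an O1-C5 distance of 1.37 Å.

How far have the bonds themselves changed at that point? A convention is needed here: by bond order is meant the Wiberg bond order in the IAO basis, by charge the IAO charge, at B3LYP-D3(BJ)/def2-SVP. In these terms, C4-C8 has made 29% of its change in bond order at the transition state, and O1-C5 has made 25% of its change in bond order. Across the pair, the two forming bonds have made 27% of their change in bond order on average. Regarding the position of the saddle point along the path, the blind forecast that the transition state would be early holds: the transition state is early.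

The cost of bending each molecule can be looked at next, and this calls for the convention on energies: unless something else is named, an energy here is a free energy (harmonic, 1 M) at ωB97M-V/def2-TZVP on geometries from B3LYP-D3(BJ)/def2-SVP in the gas phase, and a barrier is counted from the separated molecules. In the decomposition of the electronic barrier, the electronic distortion energy of partner B at B3LYP-D3(BJ)/def2-SVP in the gas phase, 10.8 kcal/mol, is larger than that of partner A, 7.7 kcal/mol. Against these two costs the calculation sets an electronic interaction energy of -11.5 kcal/mol between the two distorted partners at the transition state at B3LYP-D3(BJ)/def2-SVP in the gas phase. The balance is that the 7.7 kcal/mol of electronic energy to distort partner A, the 10.8 kcal/mol of electronic energy to distort partner B and the electronic interaction energy of -11.5 kcal/mol between them add up to the barrier of 7.0 kcal/mol in electronic energy above the separated molecules at B3LYP-D3(BJ)/def2-SVP in the gas phase.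

The product side lies at a reaction energy of -42.5 kcal/mol in free energy (harmonic, 1 M) between the separate, relaxed molecules of the two sides at ωB97M-V/def2-TZVP//B3LYP-D3(BJ)/def2-SVP in the gas phase. What remains is the height of the saddle point in free energy, for which the computed result is a barrier of 22.2 kcal/mol in free energy (harmonic, 1 M) above the separated molecules at ωB97M-V/def2-TZVP//B3LYP-D3(BJ)/def2-SVP in the gas phase. Here the blind forecast of 29.0 kcal/mol for the barrier in free energy (harmonic, 1 M) above the separated molecules at ωB97M-V/def2-TZVP//B3LYP-D3(BJ)/def2-SVP in the gas phase came out 6.8 kcal/mol too high.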